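A: Start with the drawing: `c1([nH]c([C:5](=[CH2:1])C)nc2c1c(cc(=O)o2)CC)=O.C[CH:8]C>>c1(c2c(=O)[nH]c([C:5]([CH2:1][CH:8](C)C)C)nc2oc(=O)c1)CC`. C1 is a methylene end with two hydrogens, doubly bonded to C5. C5 carries a methyl group and a ring carbon that sits between two nitrogens of the fused ring system. C8 is the radical carbon of the isopropyl radical and carries two methyl groups.

B: Which bonds change?

A: C1-C8 forms and C1-C5 falls to a single bond, which leaves the radical centre on C5 in the product. The change drawn is an attack of a carbon radical on the methylene carbon of a vinyl arene.

B: What would one expect for the barrier and the forming bond?

A: The open methylene carbon should be easy to reach. The forecaster judged the isopropyl radical to be nucleophilic and the attached ring to be electron-poor. Charge transfer from the radical should help, and conjugation developing at C5 should help too. The forecaster expected a clearly exothermic step and an early transition state with a long forming bond. The radical might rest against the flat ring through dispersion, and the forecaster thought that giving up part of this binding would add to the barrier.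

B: How far apart are the two carbons at the saddle point?

A: The optimised structure shows C1-C8 at 2.41 Å in the transition state. The guess of 2.31 Å for C1-C8 turned out 0.10 Å too short.

B: And the double bond?

A: The computation finds C1-C5 measuring 1.33 Å in the path's first minimum, C1-C5 at 1.35 Å in the transition structure and C1-C5 at 1.49 Å at the product end of the path.

B: What is the barrier?

A: Barriers start from the complex of both partners, as gas-phase electronic energy. Both geometries and energies come from the neural network potential OrbMol v2. The step has a 1.8 kcal/mol barrier. The blind forecast of 8.0 kcal/mol for the barrier turned out 6.2 kcal/mol too high. One conformer and arrangement of the partners was followed, and a lower one is not ruled out.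

B: And the energy of the product side?

A: Last comes a reaction energy of -31.8 kcal/mol between the minima at either end. The potential was trained to match ωB97M-V/def2-TZVPD.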